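Notes to self, straight from the drawing: `CCC[C@H:4]1[CH2:1][C@H:2]2[CH:7]=[CH:11][C@@H:5]1[CH:9]=[CH:6]2>>CCC[CH:4]=[CH2:1].[cH:2]1[cH:7][cH:11][cH:5][cH:9][cH:6]1`. As drawn, from left to right, this step is a retro-Diels-Alder loss of an alkene from a bicyclooctadiene to an arene. The propyl chain sits on C4, which also carries one hydrogen. C4 is bonded to C1, a methylene, and to the bridgehead C5. C1 is bonded to the other bridgehead, C2, and each bridgehead carries one hydrogen. The reactant has no other substituent. Three two-carbon bridges join C2 and C5: the saturated one through C1 and C4, one through C7 and C11, and one through C6 and C9, these last two each holding a carbon-carbon double bond. Two bonds break: C2-C1 and C5-C4. C4-C1 rises to a double bond, which makes the five-carbon alkene, with C1 as its methylene end and C4 as the alkene carbon bearing the propyl chain. C2-C7, C2-C6, C11-C5 and C5-C9, single in the reactant, gain double-bond character. C7-C11 and C9-C6, drawn double in the reactant, are ring bonds in benzene, whose ring runs C2, C7, C11, C5, C9, C6. The level is B3LYP-D3(BJ)/def2-SVP throughout, and the kind of energy is electronic; the geometries are those optimised in the gas phase, and a solvent model enters by single-point energies on them; as its zero a barrier has the reactant at its lowest located minimum. In the gas phase this step's barrier is 28.2 kcal/mol; in a conductor-like polarizable continuum model of toluene it is 27.9 kcal/mol; the shift with the change of medium is -0.3 kcal/mol. With 158 steps of this class counted, the median shift of the barrier is -0.4 kcal/mol; eight of ten lie between -0.6 kcal/mol and -0.1 kcal/mol; this step, itself counted, lies within that span. For a further step that belongs to this class, the class's rule gives that step's barrier in the conductor-like model of toluene as the one in the gas phase less 0.4 kcal/mol, plus or minus 0.3 kcal/mol, the span's greatest distance from the median; the margin takes up the spread of the shift: how near a continuum model comes to a real solvent is another matter; at 0.3 kcal/mol the margin is over half of the median's 0.4 kcal/mol: the rule says which way the barrier shifts rather than how far. On the present step 28.2 kcal/mol less 0.4 kcal/mol comes out at 27.8 kcal/mol; computed in the conductor-like model of toluene, the barrier is 27.9 kcal/mol, so that 0.1 kcal/mol lies between the two, inside the margin; had nothing been taken off, 0.3 kcal/mol would lie between the two.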